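Two bonds have to be made in `[CH:4]#[N+:6][CH2-:8].COC(=O)C[C:3]#[CH:2]>>COC(=O)C[C:3]1=[CH:2][CH2:8][N:6]=[CH:4]1`: C4-C3 and C8-C2. As drawn, nothing breaks. I read the left side. C4 carries one hydrogen and a triple bond to N6, and N6 bears the positive charge. C8 is a methylene end with the negative charge, attached to N6. Now the alkyne. C2 carries the hydrogen. C3 carries the chain: one methylene, then the ester group. So the carbon with the hydrogen, C4, joins the substituted carbon C3, and the methylene end C8 joins C2. C3-C2 is a triple bond on the left and a double bond on the right, and so is C4-N6. I count the ring in the product: C3, C2, C8, N6 and C4, five atoms. The product carries no formal charge, and the ester group takes no part as drawn.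

As drawn, from left to right, this step is a 1,3-dipolar cycloaddition of a nitrile ylide to an alkyne.

That settles the structures. Now the energies. The saddle point of this step and the minima on both sides were optimised at B3LYP-D3(BJ)/def2-SVP. Each other level is a single point on those structures. I put my questions plainly. How high is the barrier at the level of the optimisation? What does each other level give for this saddle point? What reaction energy comes with each? How far does each barrier stand from the geometry's own value?

I settle one thing now: the setting, unless another is named: electronic energy, B3LYP-D3(BJ)/def2-SVP, the gas phase, with a barrier measured from the separated molecules.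

I begin where the geometry was found: the calculation gives the step a 5.2 kcal/mol barrier at B3LYP-D3(BJ)/def2-SVP in the gas phase, in electronic energy, above the separated molecules. Now I change the basis set, and this single point returns a 3.5 kcal/mol barrier at B3LYP-D3(BJ)/6-31G(d)//B3LYP-D3(BJ)/def2-SVP in the gas phase, in electronic energy, above the separated molecules. A third basis set comes in, and the step has a 6.7 kcal/mol barrier at B3LYP-D3(BJ)/def2-TZVP//B3LYP-D3(BJ)/def2-SVP in the gas phase, in electronic energy, above the separated molecules. Next I swap the functional and keep the basis set of the optimisation, which leaves a 4.2 kcal/mol barrier at PBE0-D3(BJ)/def2-SVP//B3LYP-D3(BJ)/def2-SVP in the gas phase, in electronic energy, above the separated molecules. The final level has a name of its own in both parts, and there the saddle point carries an 8.1 kcal/mol barrier at ωB97X-D/6-311+G(d,p)//B3LYP-D3(BJ)/def2-SVP in the gas phase, in electronic energy, above the separated molecules.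

Now the reaction energies, in the same order. I start again at the level of the optimisation, with a reaction energy of -94.0 kcal/mol at B3LYP-D3(BJ)/def2-SVP in the gas phase, in electronic energy, between the separate, relaxed molecules of the two sides. The next basis set brings a reaction energy of -98.1 kcal/mol at B3LYP-D3(BJ)/6-31G(d)//B3LYP-D3(BJ)/def2-SVP in the gas phase, in electronic energy, between the separate, relaxed molecules of the two sides. The third one brings a reaction energy of -88.6 kcal/mol at B3LYP-D3(BJ)/def2-TZVP//B3LYP-D3(BJ)/def2-SVP in the gas phase, in electronic energy, between the separate, relaxed molecules of the two sides. The swapped functional gives a reaction energy of -104.8 kcal/mol at PBE0-D3(BJ)/def2-SVP//B3LYP-D3(BJ)/def2-SVP in the gas phase, in electronic energy, between the separate, relaxed molecules of the two sides. The final level closes the series with a reaction energy of -97.8 kcal/mol at ωB97X-D/6-311+G(d,p)//B3LYP-D3(BJ)/def2-SVP in the gas phase, in electronic energy, between the separate, relaxed molecules of the two sides.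

Back to the saddle point, and to my question of distance. I take the basis sets again: set against B3LYP-D3(BJ)/def2-SVP, B3LYP-D3(BJ)/6-31G(d)//B3LYP-D3(BJ)/def2-SVP lowers the barrier, counted from the separated molecules, by 1.7 kcal/mol; both barriers are in electronic energy in the gas phase. For the third basis set, set against B3LYP-D3(BJ)/def2-SVP, B3LYP-D3(BJ)/def2-TZVP//B3LYP-D3(BJ)/def2-SVP raises the barrier, counted from the separated molecules, by 1.5 kcal/mol; both barriers are in electronic energy in the gas phase. I turn to the swapped functional: set against B3LYP-D3(BJ)/def2-SVP, PBE0-D3(BJ)/def2-SVP//B3LYP-D3(BJ)/def2-SVP moves the barrier, counted from the separated molecules, by 1.0 kcal/mol: the two values count as about the same; both barriers are in electronic energy in the gas phase. That leaves one level to settle: set against B3LYP-D3(BJ)/def2-SVP, ωB97X-D/6-311+G(d,p)//B3LYP-D3(BJ)/def2-SVP raises the barrier, counted from the separated molecules, by 2.9 kcal/mol; both barriers are in electronic energy in the gas phase.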